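`[CH2:9]=[N+:5]=[N-:1].C[C:8](C)=[CH:7]C1CCCC1`

Which numbers can be quoted as the barrier of this one step, and what does each of them count?

Five atoms make up the ring in which the bonds change, C9, N5, N1, C7 and C8, in `[CH2:9]=[N+:5]=[N-:1].C[C:8](C)=[CH:7]C1CCCC1>>C[C:8]1(C)[CH2:9][N:5]=[N:1][C@@H:7]1C1CCCC1`. The step drawn here, read from left to right, is a 1,3-dipolar cycloaddition of a diazo compound to an alkene. C9 is the methylene carbon and N1 the terminal nitrogen of the diazo compound. C8 carries two methyl groups, and C7 carries the cyclopentyl ring and one hydrogen. C9-C8 and N1-C7 are the two new bonds, C9-N5 drops to a single bond, and C8-C7 drops to a single bond. One saddle point lies on the way from these reactants to the product. How high is it, in which kind of energy, and counted from where?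

Unless the sentence names something else, read every energy as electronic energy at ωB97M-V/def2-TZVP on geometries from B3LYP-D3(BJ)/def2-SVP in the gas phase and every barrier as measured from the separated molecules. In that reading the calculation gives a 20.4 kcal/mol barrier in electronic energy above the separated molecules at ωB97M-V/def2-TZVP//B3LYP-D3(BJ)/def2-SVP in the gas phase.

Next the energy terms come in one at a time. Zero-point energy is the vibrational energy that a molecule retains even at absolute zero. With this term the step has a 22.3 kcal/mol barrier in electronic energy with zero-point energy above the separated molecules at ωB97M-V/def2-TZVP//B3LYP-D3(BJ)/def2-SVP in the gas phase. Enthalpy gives the step a 21.3 kcal/mol barrier in enthalpy above the separated molecules at ωB97M-V/def2-TZVP//B3LYP-D3(BJ)/def2-SVP in the gas phase. The move to free energy brings a 34.7 kcal/mol barrier in free energy (harmonic, 1 atm) above the separated molecules at ωB97M-V/def2-TZVP//B3LYP-D3(BJ)/def2-SVP in the gas phase. Treating the low modes after Grimme brings a 34.8 kcal/mol barrier in free energy (low modes after Grimme, 1 atm) above the separated molecules at ωB97M-V/def2-TZVP//B3LYP-D3(BJ)/def2-SVP in the gas phase. The standard state is the next choice. With the harmonic treatment it brings a 32.8 kcal/mol barrier in free energy (harmonic, 1 M) above the separated molecules at ωB97M-V/def2-TZVP//B3LYP-D3(BJ)/def2-SVP in the gas phase, and with the Grimme treatment a 32.9 kcal/mol barrier in free energy (low modes after Grimme, 1 M) above the separated molecules at ωB97M-V/def2-TZVP//B3LYP-D3(BJ)/def2-SVP in the gas phase.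

From where is the climb counted? For two partners there are two zeros, the separated molecules and the complex that they form, and all barriers up to here start from the separated molecules. Counted from the complex of the two partners the barrier in electronic energy at B3LYP-D3(BJ)/def2-SVP in the gas phase is 5.4 kcal/mol higher than counted from the separated molecules. The depth of the complex is no sharp number here: in a double-zeta basis close partners borrow each other's basis functions, and that lowers both the complex and the transition state by a few kcal/mol against the separated molecules. The complex is the minimum at the reactant end of the path, and it serves as a starting point of its own. Its count gives a 24.5 kcal/mol barrier in electronic energy above the complex of the two partners at ωB97M-V/def2-TZVP//B3LYP-D3(BJ)/def2-SVP in the gas phase. The same zero gives a 28.8 kcal/mol barrier in free energy (harmonic, 1 M) above the complex of the two partners at ωB97M-V/def2-TZVP//B3LYP-D3(BJ)/def2-SVP in the gas phase.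

Where does the step lead? It ends in the closed ring of `CC1(C)CN=N[C@@H]1C1CCCC1`. The step shows a reaction energy that comes to -25.8 kcal/mol in electronic energy between the minima at the two ends of the path at B3LYP-D3(BJ)/def2-SVP in the gas phase. The path has a reaction energy that comes to -33.3 kcal/mol in electronic energy between the minima at the two ends of the path at ωB97M-V/def2-TZVP//B3LYP-D3(BJ)/def2-SVP in the gas phase.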